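`C[N:2]1C[CH:1]1[N:8]=[C:4]=O`

Let us start with the bonds on the board. N2-C4 forms and N2-C1 breaks. That is the whole ledger of bonds made and lost when `C[N:2]1C[CH:1]1[N:8]=[C:4]=O` turns into `C[N:2]1C[CH:1]=[N:8][C:4]1=O`.

We read the reactant as drawn. N2 carries a methyl group and sits in a three-membered ring with C1 and a methylene carbon. C1 bears the isocyanate nitrogen N8, and N8 is doubly bonded to C4, which is doubly bonded to oxygen. In the product the small ring is gone. N2 is now attached to the carbonyl carbon C4, and we count a five-membered ring: N2, the methylene carbon, C1, N8 and C4. Along the way C4-N8 drops to a single bond, and C1-N8 rises to a double bond.

At the saddle point the reacting atoms N2, C1, N8 and C4 form a ring of four atoms. The nitrogen lets go of one carbon and takes hold of another, two atoms along the chain.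

The saddle point and the minima on both sides of it were optimised at B3LYP-D3(BJ)/def2-SVP in the gas phase; every other level is a single point on those geometries. Two questions are open for us. How high is this barrier at the geometry's own level? And what do the other levels give for the same step?

Before any energy goes on the board we fix our convention: unless something else is named, an energy here is an electronic energy at B3LYP-D3(BJ)/def2-SVP in the gas phase, and a barrier is counted from the minimum at the reactant end of the path.

For the climb itself, on the geometries optimised at B3LYP-D3(BJ)/def2-SVP, the saddle point's and those of the minima on both sides, the barrier in electronic energy above the minimum at the reactant end of the path in the gas phase comes to 40.3 kcal/mol at B3LYP-D3(BJ)/def2-SVP, 41.2 kcal/mol at B3LYP/def2-SVP and 41.9 kcal/mol at M06-2X/def2-TZVP.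

The reaction energies get their own corner of the board. At the geometry's own level we write down a reaction energy in electronic energy between the minima at the two ends of the path at B3LYP-D3(BJ)/def2-SVP in the gas phase that comes to -28.8 kcal/mol. Next to it goes a reaction energy in electronic energy between the minima at the two ends of the path at B3LYP/def2-SVP//B3LYP-D3(BJ)/def2-SVP in the gas phase that comes to -27.6 kcal/mol. The third entry is a reaction energy in electronic energy between the minima at the two ends of the path at M06-2X/def2-TZVP//B3LYP-D3(BJ)/def2-SVP in the gas phase that comes to -25.7 kcal/mol.

Now the shifts in the barrier, in the same order of levels. For the level that keeps the basis set, set against B3LYP-D3(BJ)/def2-SVP, B3LYP/def2-SVP//B3LYP-D3(BJ)/def2-SVP moves the barrier, counted from the minimum at the reactant end of the path, by 0.9 kcal/mol, which counts as about the same, both in electronic energy in the gas phase. For the remaining level, set against B3LYP-D3(BJ)/def2-SVP, M06-2X/def2-TZVP//B3LYP-D3(BJ)/def2-SVP raises the barrier, counted from the minimum at the reactant end of the path, by 1.6 kcal/mol, both in electronic energy in the gas phase.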